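What sits on the reacting atoms, before anything is computed? The step as drawn is `[CH:2]#[N+:3][NH-:1].CC[CH:5]=[C:8](C)C>>CC[C@@H:5]1[CH:2]=[N:3][NH:1][C:8]1(C)C`. On the left, C2 carries one hydrogen and N1 carries one hydrogen, with N3 standing between them and bearing the formal positive charge, while N1 bears the formal negative one. On the alkene, C5 carries an ethyl group and a hydrogen, and C8 carries two methyl groups. As drawn, from left to right, this step is a 1,3-dipolar cycloaddition of a nitrile imine to an alkene. Two bonds form, C2-C5 and N1-C8, while C2-N3 drops to a double bond and C5-C8 drops to a single bond. The product is a ring of five atoms.

What can the drawing alone suggest about the energy? The forecaster reasoned that the parent dipole is very reactive. It thought that the methyl groups on C8 and the ethyl group on C5 would push against the flat dipole and add to the barrier. The forecaster argued that the dipole is high in energy and that the product is a comfortable ring. It expected substitution on the alkene to trim the release of energy.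

Before a height can be named, its terms have to be fixed: unless the sentence names something else, read every energy as electronic energy at ωB97M-V/def2-TZVP on geometries from B3LYP-D3(BJ)/def2-SVP in the gas phase and every barrier as measured from the separated molecules. The climb comes out as a barrier of 9.9 kcal/mol in electronic energy above the separated molecules at ωB97M-V/def2-TZVP//B3LYP-D3(BJ)/def2-SVP in the gas phase. The blind forecast of 13.0 kcal/mol for the barrier in electronic energy above the separated molecules at ωB97M-V/def2-TZVP//B3LYP-D3(BJ)/def2-SVP in the gas phase turned out 3.1 kcal/mol too high.

Is that the only number a careful reader needs? Once zero-point energy enters, the climb becomes a barrier of 11.1 kcal/mol in electronic energy with zero-point energy above the separated molecules at ωB97M-V/def2-TZVP//B3LYP-D3(BJ)/def2-SVP in the gas phase. Enthalpy comes next, with a barrier of 10.5 kcal/mol in enthalpy above the separated molecules at ωB97M-V/def2-TZVP//B3LYP-D3(BJ)/def2-SVP in the gas phase. The quantity on which a rate constant depends is the work of reaching the saddle point at a stated temperature and standard state, with thermal motion and disorder counted in. Here the calculation has a barrier of 23.1 kcal/mol in free energy (harmonic, 1 atm) above the separated molecules at ωB97M-V/def2-TZVP//B3LYP-D3(BJ)/def2-SVP in the gas phase. How much hangs on the handling of the low modes? That treatment yields a barrier of 23.1 kcal/mol in free energy (low modes after Grimme, 1 atm) above the separated molecules at ωB97M-V/def2-TZVP//B3LYP-D3(BJ)/def2-SVP in the gas phase. And the standard state? The two treatments then give a barrier of 21.2 kcal/mol in free energy (harmonic, 1 M) above the separated molecules at ωB97M-V/def2-TZVP//B3LYP-D3(BJ)/def2-SVP in the gas phase and a barrier of 21.2 kcal/mol in free energy (low modes after Grimme, 1 M) above the separated molecules at ωB97M-V/def2-TZVP//B3LYP-D3(BJ)/def2-SVP in the gas phase.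

One question remains open: where does the count start? The two partners can also be taken from the complex they form, and that zero gives a barrier of 13.8 kcal/mol in electronic energy above the complex of the two partners at ωB97M-V/def2-TZVP//B3LYP-D3(BJ)/def2-SVP in the gas phase. With the same complex as zero, the free energy shows a barrier of 15.9 kcal/mol in free energy (low modes after Grimme, 1 atm) above the complex of the two partners at ωB97M-V/def2-TZVP//B3LYP-D3(BJ)/def2-SVP in the gas phase. How far apart do the two zeros lie? Counted from the complex of the two partners the barrier in electronic energy at B3LYP-D3(BJ)/def2-SVP in the gas phase is 5.2 kcal/mol higher than counted from the separated molecules. One caution: in a basis of this size each partner borrows the other's basis functions once the two are close, which lowers the complex and the transition state by a few kcal/mol against the separated molecules (basis-set superposition).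

Where does the step lead? The path has a reaction energy that comes to -64.4 kcal/mol in electronic energy between the minima at the two ends of the path at ωB97M-V/def2-TZVP//B3LYP-D3(BJ)/def2-SVP in the gas phase. The same path shows a reaction energy that comes to -57.2 kcal/mol in electronic energy between the minima at the two ends of the path at B3LYP-D3(BJ)/def2-SVP in the gas phase. The two sides have a reaction energy that comes to -68.6 kcal/mol in electronic energy between the separate, relaxed molecules of the two sides at ωB97M-V/def2-TZVP//B3LYP-D3(BJ)/def2-SVP in the gas phase. The blind forecast of -55.0 kcal/mol for the reaction energy in electronic energy between the separate, relaxed molecules of the two sides at ωB97M-V/def2-TZVP//B3LYP-D3(BJ)/def2-SVP in the gas phase turned out 13.6 kcal/mol too high.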